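`c1ccc(cc1)C(=CCC[N:4]1[C@H](C(O)=O)C[C@@H](O)C1)c1ccccc1.C[CH2:5][Br:8]`

The two bonds to watch are N4-C5 and C5-Br8, in the reaction as drawn: `c1ccc(cc1)C(=CCC[N:4]1[C@H](C(O)=O)C[C@@H](O)C1)c1ccccc1.C[CH2:5][Br:8]>>C[CH2:5][N@+:4]1(CCC=C(c2ccccc2)c2ccccc2)C[C@H](O)C[C@H]1C(=O)O.[Br-:8]`. N4-C5 forms and C5-Br8 breaks. What happens here is a displacement of halide from an alkyl halide by a tertiary amine.

Reading the drawing as a synthetic chemist, I look at what sits around those atoms. N4 belongs to the substrate. It stands in a five-membered ring and carries three carbons: two ring carbons and the open chain with the two phenyl groups on its alkene. One ring carbon next to N4 bears the carboxylic acid. The other is a methylene, and the hydroxyl group stands on the ring carbon beyond it. C5 and Br8 belong to the bromoethane, where C5 is a methylene carrying a methyl group and Br8. In the product, N4 bears four carbons and a formal positive charge, and bromide stands apart as the anion.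

That leaves plain questions. How close are N4 and C5 at the saddle, how much of C5-Br8 remains there, and how straight is the line through N4, C5 and Br8? Which molecule hands over charge? And what does the step cost?

The computation returns C5-Br8 at 1.96 Å at the start of the path and N4-C5 measuring 1.52 Å at the end of the path. The saddle point shows lengths of 1.98 Å for N4-C5 and 2.59 Å for C5-Br8 at the transition state. For the next numbers, Wiberg bond orders and charges come from GFN2-xTB. The same structure has N4-C5 with a bond order of 0.36 in the transition structure and C5-Br8 with a bond order of 0.49. Its three reacting atoms line up with an angle N4-C5-Br8 of 154° in the transition state.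

Now the charge. In the calculation, the substrate has given up charge at the saddle point, and the bromoethane has taken up charge at the saddle point.

Last comes the price of the step.

The neural network potential OrbMol v2 provided the geometries and energies.

Barriers count from the partners' complex, as gas-phase free energy (298 K, 1 atm, low modes after Grimme), except where stated.

For this step the calculation arrives at a 33.9 kcal/mol barrier. A single initial conformer stands behind the barrier. The potential imitates ωB97M-V with def2-TZVPD.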